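At the reactant end of the path the molecule is `CCCc1ccc[c:6]([O:1][C:5](C)=[S:7])c1`. A benzene ring of six carbon atoms carries a propyl group and, in the meta position to it, an oxygen atom. That oxygen, O1, is joined to the ring carbon C6 and to C5. C5 bears a methyl group and is drawn with a double bond to the sulfur atom S7. O1, C5 and S7 thus form a chain with C5 in the middle, and the ring stands on the oxygen end of that chain. Counted along the chain, S7 lies three bonds from C6.

The step is drawn as `CCCc1ccc[c:6]([O:1][C:5](C)=[S:7])c1>>CCCc1ccc[c:6]([S:7][C:5](C)=[O:1])c1`. The step drawn here, read from left to right, is a 1,3 shift of an aryl group from oxygen to sulfur in O-aryl thiono compounds.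

Reading the two sides atom by atom gives the bookkeeping. On the right, C6 carries S7 in place of O1, so C6-S7 forms and C6-O1 breaks. C5 stays joined to both O1 and S7, and the drawn double bond has changed partner: O1-C5 rises to a double bond and C5-S7 drops to a single bond. The ring, the propyl group and the methyl group on C5 are drawn alike on both sides.

For the path itself, energies are given in electronic energy at B3LYP-D3(BJ)/def2-SVP in the gas phase and a barrier is counted from the minimum at the reactant end of the path, unless something else is named. Likewise, bond orders are Wiberg bond orders in the IAO basis.

The atoms to look at are C6, O1 and S7, the ring carbon and the two ends of the chain. At 2% of the stretch of the path in which the bonds change, the electronic energy at B3LYP-D3(BJ)/def2-SVP in the gas phase is 16.3 kcal/mol above the minimum at the reactant end of the path, with C6-S7 at 2.60 Å (bond order 0.06), C6-O1 at 1.46 Å (0.90).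

Where does the transition state lie? The transition state lies at 49% of the stretch of the path in which the bonds change. How high does it stand? The climb comes out as a 41.9 kcal/mol barrier at B3LYP-D3(BJ)/def2-SVP in the gas phase, in electronic energy, above the minimum at the reactant end of the path. Beside it stands a 43.9 kcal/mol barrier at ωB97M-V/def2-TZVP//B3LYP-D3(BJ)/def2-SVP in the gas phase, in electronic energy, above the minimum at the reactant end of the path.

What do C6-S7 and C6-O1 show at that saddle point? At 49% of the stretch of the path in which the bonds change, the electronic energy at B3LYP-D3(BJ)/def2-SVP in the gas phase is 41.9 kcal/mol above the minimum at the reactant end of the path, with C6-S7 at 2.31 Å (bond order 0.53), C6-O1 at 1.88 Å (0.43). Is the saddle point early, central or late? At the transition state the two forming and breaking bonds stand, on average, at 53% of their change in bond order; under 40% counts as early and over 60% as late, so it is central; the per cent of the stretch measures something else, the place on the way. Along the path the bonds change in one stage.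

What do C6-S7 and C6-O1 show on the product side of the saddle point? At 76% of the stretch of the path in which the bonds change, the electronic energy at B3LYP-D3(BJ)/def2-SVP in the gas phase is 30.0 kcal/mol above the minimum at the reactant end of the path, with C6-S7 at 2.13 Å (bond order 0.85), C6-O1 at 2.12 Å (0.11). From the point at 76% of that stretch the energy has 42.0 kcal/mol yet to fall to the minimum at the product end of the path. The calculation gives a -12.0 kcal/mol reaction energy at B3LYP-D3(BJ)/def2-SVP in the gas phase, in electronic energy, between the minima at the two ends of the path.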